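Looking at `[H]/[N:4]=[N:3]\[N:7]=[CH:1]/[CH2:2][CH3:9]>>[H]/[N:4]=[N+:3](\[N:7]=[CH:1]/[CH2-:2])[CH3:9]`, the forecaster thought of a methyl group migrating from carbon to nitrogen. I want the drawing straight before I follow that thought. I read the left side atom by atom. C9 is the methyl carbon, and it is bonded to C2. C2 is a methylene carbon bonded to C1. C1 carries one hydrogen and is doubly bonded to N7. N7 is singly bonded to N3. N3 is doubly bonded to N4, and N4 carries a hydrogen. That makes an open chain of six heavy atoms with no ring. Now the right side. C9 is bonded to N3, which carries a formal plus charge. C2 is a methylene end with a formal minus charge. So C9-N3 forms and C2-C9 breaks. C2-C1 and N3-N7 are drawn single on both sides. C1-N7 and N3-N4 are drawn double on both sides. The drawing alone cannot speak to those four, so I park them.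

Now I follow the forecaster. The forecaster pictured C9 partly bonded to C2 and to N3 in a cyclic arrangement across C1 and N7. It reasoned that a saturated carbon was a poor bridge with no lone pair or pi system to help. The forecaster expected long, weak partial bonds and a costly step. It argued that the product was a charge-separated species with a positive N3 and a carbanion at C2. The forecaster judged that such charge separation would be strongly uphill. The product should lie high above the reactant. The forecaster concluded that the transition state would closely resemble the product. It expected a late transition state with the bond to N3 well along and the bond to C2 mostly gone. Both partial bonds should stretch beyond normal single-bond lengths. It reasoned that C2-C9 would be the longer of the two because the transition state would sit nearer the product. The barrier should be that of a concerted alkyl shift that also generated separated charges.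

Now I turn to the calculation, and I take the geometry. What happens to the breaking bond? I start from C2-C9 at 1.53 Å at the reactant end of the path. The saddle point then has C2-C9 at 2.32 Å at the transition state. The forecast of 2.20 Å for C2-C9 is 0.12 Å shorter than the calculated value and counts as a hit.

Now the forming bond. The optimised structure has C9-N3 at 2.13 Å. The forecast of 2.05 Å for C9-N3 is 0.08 Å shorter than the calculated value and counts as a hit. For scale, the path closes with C9-N3 at 1.49 Å at the product end of the path.

With the geometry settled, I commit to the energy question. How high is the saddle point, and where does the product end lie? Unless something else is named, an energy here is an electronic energy at M06-2X/def2-TZVP on geometries from B3LYP-D3(BJ)/def2-SVP in the gas phase, and a barrier is counted from the minimum at the reactant end of the path. The calculation puts the step at a reaction energy of 20.7 kcal/mol in electronic energy between the minima at the two ends of the path at M06-2X/def2-TZVP//B3LYP-D3(BJ)/def2-SVP in the gas phase. The climb to the saddle point comes out as a barrier in electronic energy above the minimum at the reactant end of the path at M06-2X/def2-TZVP//B3LYP-D3(BJ)/def2-SVP in the gas phase that comes to 73.3 kcal/mol. The blind forecast of 75.0 kcal/mol for the barrier in electronic energy above the minimum at the reactant end of the path at M06-2X/def2-TZVP//B3LYP-D3(BJ)/def2-SVP in the gas phase lies 1.7 kcal/mol over the calculated value and counts as a hit. The path has a single stage.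

Now I look inside the saddle point. The bond orders are of Wiberg's kind, in the IAO basis and the charges are IAO charges, at B3LYP-D3(BJ)/def2-SVP. The two bonds that carry the methyl group show a C9-N3 bond order of 0.38 at the transition state and a C2-C9 bond order of 0.40. Along the carbon end of the chain I read a C2-C1 bond order of 1.48 and a C1-N7 bond order of 1.38. At the nitrogen end I read an N3-N7 bond order of 1.35 and an N3-N4 bond order of 1.72.

Charges come next, each atom beside its own reactant value. For the nitrogen that takes the methyl group I note -0.02 e on N3 at the reactant end of the path against 0.15 e on N3 at the transition state. For the methylene carbon I pair -0.27 e on C2 at the reactant end of the path with -0.31 e on C2 at the transition state. For the methyl carbon I set -0.38 e on C9 at the reactant end of the path beside -0.35 e on C9 at the transition state.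

How far has each bond travelled? On the forming side, C9-N3 has covered 40% of the way to its product bond order. On the breaking side, C2-C9 has covered 61% of the way to its product bond order. The two forming and breaking bonds have made 51% of their change in bond order on average. Set against each other, at the transition state, C9-N3 is less advanced than C2-C9. Finally, the look of the saddle point. The blind forecast that the transition state would be late does not hold: the saddle point is central.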